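As drawn, a methyl ester group and a substituted benzene ring sit next to the reacting atoms: `COC(=O)[C:4]#[N+:2][S-:3].FC(F)(F)Oc1ccc([C:5]#[N:8])cc1>>COC(=O)[c:4]1[n:2][s:3][c:5](-c2ccc(OC(F)(F)F)cc2)[n:8]1`.

As drawn, from left to right, this step is a 1,3-dipolar cycloaddition of a nitrile sulfide to a cyano group.

In `COC(=O)[C:4]#[N+:2][S-:3]`, C4 bears the methyl ester group through its carbonyl carbon and is triple-bonded to N2. N2 carries a formal positive charge and is bonded to S3, a terminal atom with a formal negative charge. In `[N:8]#[C:5]c1ccc(OC(F)(F)F)cc1`, C5 is triple-bonded to N8, the terminal nitrogen of the cyano group, and is attached directly to a benzene ring. That ring bears a trifluoromethoxy group on the carbon opposite the cyano group. The right side of the drawing holds a single neutral molecule, `COC(=O)[c:4]1[n:2][s:3][c:5](-c2ccc(OC(F)(F)F)cc2)[n:8]1`, built on a five-membered ring of two carbons, two nitrogens and one sulfur. The ring takes three atoms from the nitrile sulfide, C4, N2 and S3, and two from the cyano group, C5 and N8. Two bonds form, and each links atoms of different reactants: C4-N8 joins the carbon bearing the ester group to the cyano nitrogen, and S3-C5 joins the sulfur to the cyano carbon. No drawn bond breaks. C4-N2 and N8-C5, each triple on the left, stand as ring bonds on the right, and the formal charges on N2 and S3 are absent from the product.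

The energies are electronic, in the gas phase; each reaction energy is taken between the separate, relaxed molecules of the two sides; the geometries come from B3LYP-D3(BJ)/def2-SVP and stay the same at both levels. The reaction energy of this step is -55.1 kcal/mol at B3LYP-D3(BJ)/def2-SVP, -61.7 kcal/mol at ωB97M-V/def2-TZVP: a shift of -6.6 kcal/mol. Among the 68 steps counted for this class, the shift has a median of -6.1 kcal/mol, eight of ten from -7.8 kcal/mol to -3.8 kcal/mol; this step, not one of those counted, lies inside that span. On a further step of the class, take 6.1 kcal/mol off its reaction energy at B3LYP-D3(BJ)/def2-SVP to estimate the one at ωB97M-V/def2-TZVP, usually to within 2.3 kcal/mol, that span's farthest reach from its median; the margin is on the shift between the two levels alone, not on how accurate either level is. This step by the rule: -55.1 kcal/mol less 6.1 kcal/mol comes to -61.2 kcal/mol; the value computed at ωB97M-V/def2-TZVP is -61.7 kcal/mol, 0.5 kcal/mol away, inside the margin; without the median shift the two values lie 6.6 kcal/mol apart.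

How often such an estimate holds was counted on some computed cases of the class; for further cases it may hold less often.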